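A: The first structure is `CC[C@@H](N)C=O`, and with labels it reads `N[C@@H:3]([CH:9]=[O:6])[CH2:5][CH3:2]`. C3 is the stereocentre as drawn. It carries the amino group, the aldehyde carbon C9 and the methylene carbon C5. C9 is double-bonded to O6, and C5 carries the methyl carbon C2. It is an open chain of carbons, drawn with no ring.
B: You mean to carry these labels beyond one step. Say what they are worth, and what they show over the whole.
A: Here is what holds for them. Labels run through the whole chain; which of several like atoms carries a label into the next step is our convention and no finding. From the first structure to the last, by the labels: C2-C9 and O6-C5 are there at the end and were not at the start; C5-C2 was there at the start and is not at the end; C3-C9 breaks and forms again on the way.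
B: Which of these changes belongs to which step? What molecules stand in between? And what does each step cost?
A: Take the first step by itself. In step 1 C2-C9 forms and C3-C9 and C5-C2 break. The methyl carbon C2 is bonded to C5 in the reactant and to C9 in the product. C3 and C9 are bonded in the reactant and sit in two different molecules on the product side. One bond forms, two break.
B: What are the two molecules?
A: They are `C=CN` and `CC=O`, with labels `N[CH:3]=[CH2:5]` and `[O:6]=[CH:9][CH3:2]`. In the one, C3 keeps the amino group, and C3-C5 rises to a double bond. In the other, C9 is double-bonded to O6 and carries the methyl carbon C2.
B: Does O6 take part in this step?
A: O6 is double-bonded to C9 on both sides of this step, as drawn, and it has no other partner on either side. The amino group sits on C3 on both sides.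
B: What shape do the reacting atoms take at the saddle point, and what are the three distances?
A: C2, C9, C3 and C5 make up a ring of four atoms there. The optimised structure has C2-C9 at 2.00 Å and C3-C9 at 1.74 Å and C5-C2 at 2.27 Å at the saddle point of step 1.
B: Distances are one measure. What do the bond orders say, and by what scheme are they counted?
A: On the scheme: the bond orders are of Wiberg's kind, in the IAO basis and the charges are IAO charges, at B3LYP-D3(BJ)/def2-SVP on the data set's geometries. That count gives a C2-C9 bond order of 0.48 at the saddle point of step 1 and a C3-C9 bond order of 0.60. Beside them stand a C5-C2 bond order of 0.31 and a C3-C5 bond order of 1.18.
B: Now the energy. On what footing are the numbers given, and whose are they?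
A: Both questions have a plain reply. At B3LYP-D3/TZVP in the gas phase, all energies are electronic energies, without zero-point or thermal corrections; a barrier counts from the side before its step, each molecule optimised on its own. From the RGD1 data set come the energies, at B3LYP-D3/TZVP; from us the bond orders and charges, at B3LYP-D3(BJ)/def2-SVP on its geometries; the set tied each saddle point to its reaction by a trained classifier and reports no path followed from any of them at a DFT level. The computed result is a barrier of 89.7 kcal/mol for step 1. The two sides give a reaction energy of 16.9 kcal/mol for step 1. For the way back there is a reverse barrier of 72.8 kcal/mol for step 1.
B: The second step has these two molecules as its reactants. What changes between them?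
A: In step 2 C9-C3 and O6-C5 form. By its label, C9 is the aldehyde carbon of `[CH3:2][CH:9]=[O:6]`, and in the product it is bonded to C3. O6 is bonded in the product to C5, the methylene carbon of `[CH2:5]=[CH:3]N`. C3-C5 drops to a single bond, and C9-O6 drops to a single bond. Two bonds form, and two molecules become one.
B: What does that give?
A: It gives `CC1OCC1N`, with labels `N[CH:3]1[CH:9]([CH3:2])[O:6][CH2:5]1`. A ring of four atoms has closed as drawn: C3, C9, O6 and C5. C3 carries the amino group, and C9 carries the methyl carbon C2. The oxygen has two single bonds, one to each of its ring neighbours.
B: And the picture at the saddle point?
A: Here too the reacting atoms make up a ring of four atoms. Its geometry has C9-C3 at 1.98 Å and O6-C5 at 2.01 Å at the saddle point of step 2. The two new bonds come with a C9-C3 bond order of 0.44 and an O6-C5 bond order of 0.35. The other two bonds of the ring come with a C3-C5 bond order of 1.24 and a C9-O6 bond order of 1.24.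
B: How high is this one?
A: In the calculation this step has a barrier of 65.8 kcal/mol for step 2. It comes with a reaction energy of 4.4 kcal/mol for step 2. The back reaction has a reverse barrier of 61.4 kcal/mol for step 2.
B: The last structure is reached. What does the profile look like when the two steps are laid end to end?
A: A word on the joining comes ahead of any number. Each step is an entry of its own in the data set; we have joined them: one entry's product side is the next entry's reactant side, and its energies in the two entries agree within 0.05 kcal/mol. Whether a molecule would take this road, the numbers do not say. On where this road stops: the end of this chain lies 21.3 kcal/mol above the starting molecule.
B: Then the two steps side by side.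
A: On that: judged by electronic energy, step 1 is the slowest step of this chain: its barrier, 89.7 kcal/mol, is the largest, and it is also the largest rise to any later saddle point.
B: The second barrier is counted from the two molecules. Place its saddle point on the common scale.
A: Counted out: step 2's barrier, 65.8 kcal/mol, is counted from the products of step 1, which lie 16.9 kcal/mol above the starting molecule: so the saddle point of step 2 lies 82.7 kcal/mol above the starting molecule.
B: That leaves the top.
A: On the top: the saddle point of step 1, 89.7 kcal/mol above the starting molecule, is the highest point of this chain.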